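The starting molecule carries three groups: on one methyl-bearing carbon, a primary amide and an imine carbon with its own hydrogen on nitrogen, and, on that imine carbon, a diazene unit.

`[H]/N=N/[C:7](=[N:2]\[H])[CH:3](C)[C:8](=O)[NH2:4]>>[H]/N=N/[C:7]([NH2:2])=[CH:3]/C.O=[C:8]=[NH:4]`

As drawn, an amide hydrogen crosses to the imine nitrogen and the amide carbon leaves the chain: N2-H4 forms, N4-H4 breaks and C3-C8 breaks. The products are an enamine that keeps the diazene unit, and isocyanic acid.

For the far side of this step, the product end of the path is one complex in which the product molecules lie side by side.

The IAO charges on the named atoms, at B3LYP-D3(BJ)/def2-SVP, in e, each at the reactant end of the path, at the transition state and at the product end: H4 0.28, 0.29, 0.25; N4 -0.48, -0.60, -0.48; C8 0.43, 0.43, 0.53; C3 -0.17, -0.19, -0.18; C7 0.26, 0.30, 0.19; N2 -0.42, -0.41, -0.52.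

N4 is the amide nitrogen, bonded to the carbonyl carbon C8 and to the migrating hydrogen H4; at the transition state N4 is more negative than at the reactant end of the path, by 0.12 e, and than at the product end, by 0.12 e.

The Wiberg bond orders (IAO basis, at B3LYP-D3(BJ)/def2-SVP) of the bonds that change, again at the reactant end of the path, the transition state and the product end: N2-H4 0.07, 0.74, 0.88; N4-H4 0.83, 0.15, 0.03; C3-C8 0.93, 0.52, 0.00; C8-N4 1.28, 1.62, 1.96; C3-C7 0.99, 1.25, 1.63; C7-N2 1.91, 1.43, 1.16.

The reacting atoms form a ring of six at the transition state, with H4 between the two nitrogens and the C3-C8 bond opposite; of the bonds that form or break, N4-H4, which breaks, has come furthest at the transition state, 85% of its change in bond order, and C3-C8, which breaks, least, 44%.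

Over the bonds that form or break (N2-H4, N4-H4 and C3-C8), and not over those that only change their order, the synchronicity at the transition state comes to 0.81; at 1 all of them would have gone through the same share of their change in bond order.

Added up over the changing bonds that end at one atom, the Wiberg orders at the reactant end of the path, at the transition state and at the product end come to: N4 (N4-H4 and C8-N4): 2.11, 1.77, 1.99, lowest at the transition state.

Of every 100 named atoms, in the steps computed for this set as this one was, that have two or more changing bonds and are more negative at the transition state than at either end of the path, the sum of these bonds' orders is lowest at the transition state, by 0.10 or more against both ends, in 95, neither lowest nor highest by that much in 5, and highest in 0; N4 is one of the 95 with the lowest sum at the transition state.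

For the passage of H4 to the imine nitrogen with release of the isocyanic acid fragment, the calculation gives a barrier in electronic energy above the minimum at the reactant end of the path at ωB97M-V/def2-TZVP//B3LYP-D3(BJ)/def2-SVP in the gas phase that comes to 39.4 kcal/mol.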